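Note to self, groups first: in `C/[CH:2]=[N:9]/N.C[C:8](N)=[O:5]>>C[C:8]1(N)[O:5][CH:2](C)[N:9]1N`, C2 carries a methyl group and one hydrogen, N9 carries an amino group, and C8 carries a methyl group and an amino group. This step is classed by the bonds that change in it: a carbon-nitrogen bond forms, a carbon-oxygen bond forms, a carbon-nitrogen double bond becomes a single bond and a carbon-oxygen double bond becomes a single bond; the other members are steps that start from two molecules, taken from a public data set and computed anew, that share this pattern. For the class it counts which bonds change and which of them share an atom, nothing else in the molecules; no member has more than 9 non-hydrogen atoms. One partner is the hydrazone of acetaldehyde, with C2 double-bonded to N9 and the amino nitrogen single-bonded to N9. The other partner is acetamide, with O5 double-bonded to C8 and bonded to nothing else. Each molecule brings one double bond, and each of these double bonds has a carbon end and a heteroatom end. The pairing is crosswise. C8-N9 forms between the amide carbon and the hydrazone nitrogen. O5-C2 forms between the amide oxygen and the hydrazone carbon. C8-O5 drops to a single bond, and C2-N9 drops to a single bond, all in the same step. At the saddle point the reacting atoms form a ring of four atoms. What is new in the product is a saturated four-membered ring, with O5 and N9 each bridging C2 and C8. Outside the ring, C2 now bears a methyl group and a hydrogen, C8 a methyl group and an amino group, and N9 an amino group. Both barriers are electronic energies in the gas phase, counted from the separated molecules, on geometries from B3LYP-D3(BJ)/def2-SVP. The barrier of this step: 49.6 kcal/mol at B3LYP-D3(BJ)/def2-SVP; 51.7 kcal/mol at ωB97M-V/def2-TZVP; the move, +2.1 kcal/mol. Over 88 steps of the class, computed alike, that change has a median of +1.0 kcal/mol; its middle eight tenths run from -0.4 kcal/mol to +2.4 kcal/mol: this step lies inside that span. Here the allowance outweighs the class's median move, +1.0 kcal/mol; what carries over to a next step computed alike is the barrier at B3LYP-D3(BJ)/def2-SVP plus the class's median, with an allowance of 1.4 kcal/mol, as an estimate of the barrier at ωB97M-V/def2-TZVP: of the steps counted, eight of ten or more bear that out. Taken as it is, this step's barrier at B3LYP-D3(BJ)/def2-SVP misses the one at ωB97M-V/def2-TZVP by 2.1 kcal/mol; the class's median added gives a sum of 50.6 kcal/mol, 1.1 kcal/mol away: within the allowance. This step is one of the 88 steps counted.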